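The imine `C/[N:2]=[CH:7]/C` carries a methyl group on N2. Its C7 bears a methyl group and a hydrogen, and a double bond joins C7 to N2. The partner is `[H]/N=[CH:4]\[NH:3]O`, an open chain. There C4 bears a hydrogen and a double bond to an unlabelled nitrogen that has a hydrogen of its own. N3, joined to C4 by a single bond, bears a hydrogen and a hydroxy group. Neither molecule has a ring or a formal charge.

What do the two molecules become? The step as drawn is `C/[N:2]=[CH:7]/C.[H]/N=[CH:4]\[NH:3]O>>[H]/N=[CH:4]\[N:2](C)[CH:7](C)[NH:3]O`, which makes one molecule from two. The steps of its class are taken from two public data sets and computed anew: those in which the same pattern of bonds between the same elements forms, breaks and changes in order.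

Which bonds change between the labelled atoms? Two bonds form: C7-N3 and N2-C4. One bond breaks: N3-C4. C7-N2 drops to a single bond. No hydrogen changes its place in the drawn structures. The reacting atoms are N2, C7, N3 and C4, and at the transition state they form a ring of four atoms.

What is new in the product? The unit of N2 and C7 now stands between C4 and N3, in an open chain. N2 bears three carbons: its methyl group, C4 and C7. C7 bears its methyl group, its hydrogen, N2 and N3, all by single bonds. N3 bears its hydrogen, its hydroxy group and C7. C4 has its hydrogen and its double bond to the unlabelled nitrogen, with N2 as its third neighbour.

The geometries come from B3LYP-D3(BJ)/def2-SVP; the barriers, electronic energies in the gas phase, count from the separated molecules. This step's barrier reads 52.4 kcal/mol at B3LYP/def2-SVP and 45.4 kcal/mol at B3LYP-D3(BJ)/def2-SVP, a move by -7.0 kcal/mol. Eight of ten of the 106 steps of its class computed alike show a move between -8.1 kcal/mol and -5.1 kcal/mol, with a median of -6.7 kcal/mol: this step lies inside that span. A next step of this class computed alike: its barrier at B3LYP/def2-SVP plus the class's median, give or take 1.6 kcal/mol, is what to expect at B3LYP-D3(BJ)/def2-SVP: it held in eight of ten or more of these steps. For this step too the sum came within the allowance: 45.7 kcal/mol, 0.3 kcal/mol from its barrier at B3LYP-D3(BJ)/def2-SVP; without the median added the miss is 7.0 kcal/mol; this step is itself among the 106 steps counted.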